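On seeing `O=[CH:2][O:8][C:7](O)(O)[CH3:9]`, the forecaster pictured a four-centre fragmentation. The forecaster reasoned that the methyl carbon would shift from one carbon to the other while the ester oxygen would do the opposite bookkeeping. The drawn structures give the frame for this. In the reactant C7 carries two hydroxyl groups, the methyl carbon C9 and the oxygen O8, and O8 is bonded to the formyl carbon C2. The products are `O[C:7](O)=[O:8]` and `O=[CH:2][CH3:9]`. Between the two sides C9-C2 forms, C7-C9 breaks and C2-O8 breaks, and the four atoms C2, O8, C7 and C9 make up the ring of the transition state.

On the height of the barrier, the forecaster argued that the two hydroxyl groups should help the carbon bearing them to become trigonal. It reasoned that the formyl carbonyl should make its carbon ready to accept the migrating alkyl group. Against this, the forecaster judged a methyl shift through a four-membered arrangement to be an intrinsically difficult motion, because the methyl carbon would have to bind two partners at once with poor overlap. The barrier was therefore expected to exceed that of a hydrogen shift.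

On the geometry, the forecaster thought that the bond from the formyl carbon to the ester oxygen should be well stretched, on the mistaken premise that the formyl carbon would be regaining carbonyl character while giving up that oxygen; it is a carbonyl carbon in both reactant and product, and the new carbonyl forms at C7. The new carbon-carbon bond was expected to be long, with the methyl carbon pictured roughly between its two partners. The forecaster assumed that breaking and forming would have come comparably far, and it concluded that the transition state should be central.

Now the calculation, geometry before energy. The saddle point shows 2.03 Å for C9-C2 and 2.14 Å for C7-C9 and 1.57 Å for C2-O8 at the transition state. For the two bonds to the methyl carbon, C9-C2 at the transition state, 2.03 Å, is shorter than C7-C9, 2.14 Å. A convention is needed for what comes next: charges are IAO charges and bond orders are Wiberg bond orders in the IAO basis, at B3LYP-D3(BJ)/def2-SVP on the data set's geometries. The ring then holds C9-C2 with a bond order of 0.42 at the transition state, C7-C9 with a bond order of 0.33 and C2-O8 with a bond order of 0.66. The fourth side of the ring is C7-O8 with a bond order of 1.14. On the two breaking bonds: at the transition state, C2-O8 is less advanced than C7-C9. On the changing bonds at the formyl carbon: C9-C2 and C2-O8 are about equally far along at the transition state. Over the whole ring, the three forming and breaking bonds have made 50% of their change in bond order on average at the transition state, and the calculation gives a synchronicity of 0.83 at the transition state. The charges on the methyl carbon and on the carbon bearing the hydroxyl groups are -0.57 e on C9 at the transition state and 0.67 e on C7.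

For the energies, what follows is electronic energy at B3LYP-D3/TZVP in the gas phase wherever nothing else is named, with each barrier counted from the reactant as the data set optimised it on its own. Bond orders and charges are ours, at B3LYP-D3(BJ)/def2-SVP on the geometries of the RGD1 data set; the energies are that set's own, at B3LYP-D3/TZVP; the set assigned the saddle point to this reaction with a trained classifier, and it reports no path followed from it at a DFT level. What is shown is thus a set of stationary structures and their energies. The calculation gives a 75.7 kcal/mol barrier in electronic energy at B3LYP-D3/TZVP in the gas phase (above the reactant as the data set optimised it on its own). For the two sides it gives a reaction energy in electronic energy at B3LYP-D3/TZVP in the gas phase (between the molecules of the two sides, each as the data set optimised it on its own) that comes to 15.2 kcal/mol. The back reaction has a 60.5 kcal/mol reverse barrier in electronic energy at B3LYP-D3/TZVP in the gas phase (above the separate products, each as the data set optimised it on its own).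

The verdicts can be taken item by item. On the barrier: the blind forecast of 56.0 kcal/mol for the barrier in electronic energy at B3LYP-D3/TZVP in the gas phase (above the reactant as the data set optimised it on its own) lies 19.7 kcal/mol under the calculated value. On the forming bond: the blind forecast of 2.15 Å for C9-C2 at the transition state is 0.12 Å longer than the calculated value and counts as a hit. On the bond from the formyl carbon to the ester oxygen: the forecast of 1.95 Å for C2-O8 is 0.38 Å longer than the calculated value. On the position of the saddle point: the blind forecast that the transition state would be central holds: the transition state is central.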